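As drawn, `COC(=O)C[N+:5](=[CH2:6])[O-:9].CC/[CH:2]=[CH:4]/C=O>>CC[C@@H:2]1[O:9][N:5](CC(=O)OC)[CH2:6][C@H:4]1C=O` places an ethyl group on C2 and a formyl group on C4, the two carbons of the alkene, and a methylene group bearing a methyl ester on N5. As drawn, from left to right, this step is a 1,3-dipolar cycloaddition of a nitrone to an alkene. The nitrone `COC(=O)C[N+:5](=[CH2:6])[O-:9]` is a neutral molecule with separated formal charges: N5 bears the positive charge and O9, singly bonded to it, the negative one. N5 is also doubly bonded to C6, a methylene end with two hydrogens. Its third substituent, the side chain, is a methylene group attached to the carbonyl carbon of the ester, and this chain lies outside the reacting atoms. The alkene `CC/[CH:2]=[CH:4]/C=O` has a trans double bond between C2 and C4, with one hydrogen on each of these carbons. C2 holds the ethyl group and C4 is directly attached to the aldehyde carbon, so the double bond and the carbonyl group are conjugated. Two new sigma bonds join the partners: C6-C4 forms at one end of the nitrone and O9-C2 at the other. C6-N5 drops to a single bond, and C4-C2 drops to a single bond. The transition state is endo, with the formyl group s-trans to the reacting C4-C2 double bond, and at this saddle point the reacting atoms form a ring of five atoms. The product `CC[C@@H:2]1[O:9][N:5](CC(=O)OC)[CH2:6][C@H:4]1C=O` carries no formal charge and contains a saturated five-membered ring closed by the two new bonds, with C2 and C4 as stereocentres. Both barriers are electronic energies in the gas phase, counted from the complex of the two partners, on geometries from B3LYP-D3(BJ)/def2-SVP. From the separated molecules this step's barrier at B3LYP-D3(BJ)/def2-SVP reads 0.6 kcal/mol; they first bind to a complex 10.7 kcal/mol below them, and from that complex the barriers here are counted. The depth of the complex is no sharp number here: in a double-zeta basis close partners borrow each other's basis functions, and that lowers both the complex and the transition state by a few kcal/mol against the separated molecules. The barrier of this step: 11.3 kcal/mol at B3LYP-D3(BJ)/def2-SVP; 14.4 kcal/mol at B3LYP-D3(BJ)/def2-TZVP; the move, +3.1 kcal/mol. Its class, 386 steps computed alike, has a median of +2.5 kcal/mol for that change, with eight of ten from +1.7 kcal/mol to +3.1 kcal/mol: this step lies at the upper edge of that span. For a next step of this class computed alike: add the class's median to the barrier at B3LYP-D3(BJ)/def2-SVP and allow for 0.8 kcal/mol: in eight of ten or more of these steps the sum lay that near the barrier at B3LYP-D3(BJ)/def2-TZVP. This step's own sum, 13.8 kcal/mol, misses its barrier at B3LYP-D3(BJ)/def2-TZVP by 0.6 kcal/mol: within the allowance; taken as it is, the barrier at B3LYP-D3(BJ)/def2-SVP misses that at B3LYP-D3(BJ)/def2-TZVP by 3.1 kcal/mol; this step is one of the 386 steps counted.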